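Which bonds are made and broken in `C[N:1](C)[C:8][CH2:7]Oc1ccccc1>>C[N:1](C)/[CH:8]=[CH:7]/Oc1ccccc1`? H7-C8 forms, and H7-C7 breaks. The step drawn here, read from left to right, is a 1,2-shift of hydrogen in a singlet carbene.

What stands on the left? The molecule `C[N:1](C)[C:8][CH2:7]Oc1ccccc1` is the carbene. C8 carries no hydrogen and is drawn with just two bonds, and a dimethylamino group stands on it through N1. C7, the neighbouring carbon, is saturated: it holds H7, another hydrogen and the phenoxy group, the last of these through its oxygen.

What stands on the right? The molecule `C[N:1](C)/[CH:8]=[CH:7]/Oc1ccccc1` is an alkene, with the dimethylamino group on C8 and the phenoxy group on C7. The drawing places these two groups trans across the new double bond.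

How do the two sides relate? One molecule stands on each side, and the two are isomers, built from the same atoms.

What does the change of H7 do to the two carbons? C7 is left with one hydrogen, and H7 is the one hydrogen on C8. C7-C8, a single bond on the left, rises to a double bond on the right.

The geometries, the harmonic frequencies and the energies all come from one level, B3LYP-D3(BJ)/def2-SVP in the gas phase; a reaction energy here is the product side's energy less the reactant side's, taken between the reactant and the product, each at its lowest located minimum; throughout this class one molecule becomes another. The correction of this step is +0.1 kcal/mol: its reaction energy is -31.3 kcal/mol in electronic energy and -31.2 kcal/mol with zero-point energy. Zero-point energy is what vibrations hold even at absolute zero; no molecule is gained or lost here, so the correction reflects stiffer or softer vibrations, not more or fewer of them. Leaving the class aside and counting all 14,077 computed steps in which one molecule becomes another, none larger than 26 non-hydrogen atoms, 0.0 kcal/mol is the median correction, and from -0.9 kcal/mol to +1.8 kcal/mol lie four in five; a step of an unknown class can go by its electronic reaction energy alone, give or take 1.8 kcal/mol. Set apart as this class, 117 counted steps show a median correction of +1.6 kcal/mol, with +0.8 kcal/mol to +2.0 kcal/mol for four in five; the step told here stands under that range. To estimate the reaction energy with zero-point energy of a further step of this class, add 1.6 kcal/mol to its electronic reaction energy and allow 0.8 kcal/mol, as far as that range reaches from the median; such a margin covers the correction alone and says nothing of how accurate either reaction energy is. Worked on this step, the rule by the count of molecules keeps -31.3 kcal/mol; computed: -31.2 kcal/mol; 0.1 kcal/mol apart, inside the count's margin of 1.8 kcal/mol. The class's rule, worked likewise: -31.3 kcal/mol plus 1.6 kcal/mol gives -29.7 kcal/mol, 1.5 kcal/mol from the computed -31.2 kcal/mol, outside the class's margin of 0.8 kcal/mol; here the coarser rule comes nearer.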